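`O=C(C(F)(F)F)/[CH:6]=[S+:7]/[O-:5].FC(F)(F)C[C:4]#[CH:2]`

The ring in which the bonds change has five atoms, C6, S7, O5, C2 and C4, and they come from the two partners of this reaction: `O=C(C(F)(F)F)/[CH:6]=[S+:7]/[O-:5].FC(F)(F)C[C:4]#[CH:2]>>O=C(C(F)(F)F)[C@H:6]1[S:7][O:5][CH:2]=[C:4]1CC(F)(F)F`. The step drawn here, read from left to right, is a 1,3-dipolar cycloaddition of a sulfine (a thiocarbonyl oxide) to an alkyne. This sulfine has two forms, and this step starts from the one with the larger group on carbon across from the oxygen; its barrier and reaction energy count from that form alone.

What can be read off the drawing? C6 carries a carbonyl group with a trifluoromethyl group on it, and S7 joins C6 to O5. In the other partner C2 carries only its hydrogen, and C4 carries a methylene group with a trifluoromethyl group on it. Two bonds form, C6-C4 and O5-C2. C6-S7 drops to a single bond, and C4-C2 goes from triple to double.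

The drawing says nothing about energy. How high is the saddle point of this step? From which starting point is that height counted? Does the height stay put when the method changes on the same geometries?

Every height needs a convention, and here the level is ωB97M-V/def2-TZVP//B3LYP-D3(BJ)/def2-SVP in the gas phase, energies are told in electronic energy and a barrier is measured from the separated molecules, save where something else is named. For the saddle point of this step the calculation gives a 22.7 kcal/mol barrier in electronic energy above the separated molecules at ωB97M-V/def2-TZVP//B3LYP-D3(BJ)/def2-SVP in the gas phase.

Yet what is that zero worth once the two molecules have met? They settle into a complex, the minimum at the reactant end of the path, and a count can begin there as well. The same saddle point stands at a 25.5 kcal/mol barrier in electronic energy above the complex of the two partners at ωB97M-V/def2-TZVP//B3LYP-D3(BJ)/def2-SVP in the gas phase. How far apart do the two zeros lie on the method that made the geometries? Counted from the complex of the two partners the barrier in electronic energy at B3LYP-D3(BJ)/def2-SVP in the gas phase is 5.8 kcal/mol higher than counted from the separated molecules. One caution: in a basis of this size each partner borrows the other's basis functions once the two are close, which lowers the complex and the transition state by a few kcal/mol against the separated molecules (basis-set superposition).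

That leaves the method itself, with the structures held fixed. What does each method give? Level after level on the same structures (the saddle point and the minima on both sides, from B3LYP-D3(BJ)/def2-SVP), the barrier in electronic energy above the separated molecules in the gas phase reads 10.7 kcal/mol at B3LYP-D3(BJ)/def2-SVP, 22.6 kcal/mol at M06-2X/def2-TZVP, 19.7 kcal/mol at ωB97X-D/6-311+G(d,p), 25.4 kcal/mol at ωB97X-D/def2-TZVP and 22.7 kcal/mol at ωB97M-V/def2-TZVP. And what is the change from the method of the geometries, taken one method at a time? Set against B3LYP-D3(BJ)/def2-SVP, M06-2X/def2-TZVP//B3LYP-D3(BJ)/def2-SVP raises the barrier, counted from the separated molecules, by 11.9 kcal/mol; both barriers are in electronic energy in the gas phase. Next, set against B3LYP-D3(BJ)/def2-SVP, ωB97X-D/6-311+G(d,p)//B3LYP-D3(BJ)/def2-SVP raises the barrier, counted from the separated molecules, by 9.0 kcal/mol; both barriers are in electronic energy in the gas phase. Then, set against B3LYP-D3(BJ)/def2-SVP, ωB97X-D/def2-TZVP//B3LYP-D3(BJ)/def2-SVP raises the barrier, counted from the separated molecules, by 14.7 kcal/mol; both barriers are in electronic energy in the gas phase.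

One thing remains to be known: where does the step lead? Its end is the ring `O=C([C@H:6]1[S:7][O:5][CH:2]=[C:4]1CC(F)(F)F)C(F)(F)F`, closed through C6-C4 and O5-C2. The step has a reaction energy of -47.4 kcal/mol in electronic energy between the minima at the two ends of the path at ωB97M-V/def2-TZVP//B3LYP-D3(BJ)/def2-SVP in the gas phase. The step shows a reaction energy of -56.3 kcal/mol in electronic energy between the minima at the two ends of the path at B3LYP-D3(BJ)/def2-SVP in the gas phase.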